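`CC(C)[C:2](=[O:1])[N:6](C)[Si:7](C)(C)C`

In the reactant, C2 carries an isopropyl group and a doubly bonded O1, and it is joined to N6, which bears a methyl group and the trimethylsilyl group through Si7. The reaction as drawn is `CC(C)[C:2](=[O:1])[N:6](C)[Si:7](C)(C)C>>CC(C)/[C:2]([O:1][Si:7](C)(C)C)=[N:6]\C`. Si7-O1 forms and Si7-N6 breaks, while N6-C2 rises to a double bond and C2-O1 drops to a single bond. As drawn, from left to right, this step is a 1,3-shift of a silyl group from nitrogen to oxygen.

From the structures one would expect a single cyclic transition structure in which Si7 would bridge N6 and O1 and would briefly be five-coordinate. The forecaster reasoned that silicon would tolerate such an arrangement and that the cost would lie in bent angles at Si7 and in partly broken amide conjugation. It expected a barrier below what a full bond rupture would cost. On the reaction energy the forecaster reasoned that the stronger silicon-oxygen bond would favour the silyl imidate. It argued that losing the carbonyl and the nitrogen lone-pair delocalization would favour the reactant. The forecaster thought that these effects would largely cancel. The forecaster concluded that the imidate side would still be the lower one.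

What follows is electronic energy at ωB97M-V/def2-TZVP on geometries from B3LYP-D3(BJ)/def2-SVP in the gas phase wherever nothing else is named, with each barrier counted from the reactant at its lowest located minimum. The passage of Si7 from N6 to O1 has a barrier in electronic energy above the reactant at its lowest located minimum at ωB97M-V/def2-TZVP//B3LYP-D3(BJ)/def2-SVP in the gas phase that comes to 15.0 kcal/mol. The blind forecast of 26.0 kcal/mol for the barrier in electronic energy above the reactant at its lowest located minimum at ωB97M-V/def2-TZVP//B3LYP-D3(BJ)/def2-SVP in the gas phase was 11.0 kcal/mol too high.

The vibrations enter first, through a barrier in electronic energy with zero-point energy above the reactant at its lowest located minimum at ωB97M-V/def2-TZVP//B3LYP-D3(BJ)/def2-SVP in the gas phase that comes to 14.2 kcal/mol. Next stands a barrier in enthalpy above the reactant at its lowest located minimum at ωB97M-V/def2-TZVP//B3LYP-D3(BJ)/def2-SVP in the gas phase that comes to 14.0 kcal/mol. The harmonic treatment then yields a barrier in free energy (harmonic, 1 atm) above the reactant at its lowest located minimum at ωB97M-V/def2-TZVP//B3LYP-D3(BJ)/def2-SVP in the gas phase that comes to 13.8 kcal/mol. The other standard state brings a barrier in free energy (harmonic, 1 M) above the reactant at its lowest located minimum at ωB97M-V/def2-TZVP//B3LYP-D3(BJ)/def2-SVP in the gas phase that comes to 13.8 kcal/mol. In the treatment of low modes after Grimme, the entropy of each vibration lies between that of a harmonic oscillator and that of a free rotor, the softer the vibration, the closer to the rotor, while zero-point energy and enthalpy stay harmonic. This treatment gives a barrier in free energy (low modes after Grimme, 1 atm) above the reactant at its lowest located minimum at ωB97M-V/def2-TZVP//B3LYP-D3(BJ)/def2-SVP in the gas phase that comes to 14.2 kcal/mol.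

Returning to the bare electronic energy, the levels can be set side by side: on the geometries optimised at B3LYP-D3(BJ)/def2-SVP, the saddle point's and those of the minima on both sides, the barrier in electronic energy above the reactant at its lowest located minimum in the gas phase comes to 17.0 kcal/mol at B3LYP-D3(BJ)/def2-SVP, 16.5 kcal/mol at B3LYP-D3(BJ)/def2-TZVP, 16.4 kcal/mol at M06-2X/def2-TZVP, 16.5 kcal/mol at ωB97X-D/def2-TZVP and 15.0 kcal/mol at ωB97M-V/def2-TZVP.

The remaining comparison concerns the medium: going from the gas phase to the SMD (solvation model based on density) continuum model of acetonitrile at B3LYP-D3(BJ)/def2-SVP, in electronic energy, moves the barrier, counted from the reactant at its lowest located minimum, by 0.4 kcal/mol, which counts as about the same. For the other solvent, going from the gas phase to the SMD (solvation model based on density) continuum model of toluene at B3LYP-D3(BJ)/def2-SVP, in electronic energy, moves the barrier, counted from the reactant at its lowest located minimum, by 0.1 kcal/mol, which counts as about the same.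

The step has a 2.5 kcal/mol reaction energy in electronic energy between the minima at the two ends of the path at ωB97M-V/def2-TZVP//B3LYP-D3(BJ)/def2-SVP in the gas phase. The blind forecast of -1.0 kcal/mol for the reaction energy in electronic energy between the separate, relaxed molecules of the two sides at ωB97M-V/def2-TZVP//B3LYP-D3(BJ)/def2-SVP in the gas phase was 3.5 kcal/mol too low.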